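`C[Si](C)(C)O[C:5]1=[CH:1][CH:2]=[CH:7][CH2:6][S:3]1`

The question is how high the barrier of this step is and what that number means. C5 carries the trimethylsilyloxy group, is bonded to S3 and is doubly bonded to C1. S3 has C6, the only saturated carbon of the ring, as its other neighbour, and C6 is a methylene joined to C7. C2 and C7 share the second double bond of the ring.

The step as drawn is `C[Si](C)(C)O[C:5]1=[CH:1][CH:2]=[CH:7][CH2:6][S:3]1>>C[Si](C)(C)O[C:5](/[CH:1]=[CH:2]\[CH:7]=[CH2:6])=[S:3]`. As drawn, from left to right, this step is a six-electron ring opening of a 2H-thiopyran, in which the bond from sulfur to the saturated ring carbon breaks, to an open-chain thiocarbonyl compound with a cis middle double bond. Read from the drawing, S3-C6 breaks, S3-C5, C2-C1 and C6-C7 each rise to a double bond, and C1-C5 and C7-C2 each drop to a single bond.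

The forecaster reasoned that a carbon-sulfur pi bond would be weak beside its sigma counterpart, so the opening should run uphill. It thought that the oxygen lone pair would donate into the thiocarbonyl and that conjugation with the diene would help. The open form should still lie above the ring, and the reaction should be moderately endothermic. The forecaster argued that the carbon-sulfur bond would have to be largely broken before the new pi bonds were well formed. It reasoned that the diffuse orbitals of sulfur would overlap less well than those of oxygen at the transition state. An uphill reaction should also push that transition state late.

Any number needs its convention: unless something else is named, an energy here is an electronic energy at ωB97M-V/def2-TZVP on geometries from B3LYP-D3(BJ)/def2-SVP in the gas phase, and a barrier is counted from the reactant at its lowest located minimum. What, then, is the barrier? The calculation gives a barrier in electronic energy above the reactant at its lowest located minimum at ωB97M-V/def2-TZVP//B3LYP-D3(BJ)/def2-SVP in the gas phase that comes to 26.4 kcal/mol. On the height of this climb, the blind forecast of 32.0 kcal/mol for the barrier in electronic energy above the reactant at its lowest located minimum at ωB97M-V/def2-TZVP//B3LYP-D3(BJ)/def2-SVP in the gas phase came out 5.6 kcal/mol too high.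

The kind of energy is the first thing to vary. Zero-point energy is the vibrational energy a molecule retains even in its lowest vibrational state. With that term included, the step has a barrier in electronic energy with zero-point energy above the reactant at its lowest located minimum at ωB97M-V/def2-TZVP//B3LYP-D3(BJ)/def2-SVP in the gas phase that comes to 25.3 kcal/mol. Going from electronic energy to electronic energy with zero-point energy at B3LYP-D3(BJ)/def2-SVP in the gas phase lowers the barrier, counted from the reactant at its lowest located minimum, by 1.1 kcal/mol. The enthalpy scale shows a barrier in enthalpy above the reactant at its lowest located minimum at ωB97M-V/def2-TZVP//B3LYP-D3(BJ)/def2-SVP in the gas phase that comes to 25.2 kcal/mol. Going from electronic energy to enthalpy at B3LYP-D3(BJ)/def2-SVP in the gas phase lowers the barrier, counted from the reactant at its lowest located minimum, by 1.2 kcal/mol. Free energy then brings a barrier in free energy (harmonic, 1 atm) above the reactant at its lowest located minimum at ωB97M-V/def2-TZVP//B3LYP-D3(BJ)/def2-SVP in the gas phase that comes to 25.5 kcal/mol. Going from electronic energy to free energy (harmonic, 1 atm) at B3LYP-D3(BJ)/def2-SVP in the gas phase moves the barrier, counted from the reactant at its lowest located minimum, by 0.9 kcal/mol, which counts as about the same. The treatment of the low modes enters with a barrier in free energy (low modes after Grimme, 1 atm) above the reactant at its lowest located minimum at ωB97M-V/def2-TZVP//B3LYP-D3(BJ)/def2-SVP in the gas phase that comes to 25.4 kcal/mol. The standard state comes next, with a barrier in free energy (harmonic, 1 M) above the reactant at its lowest located minimum at ωB97M-V/def2-TZVP//B3LYP-D3(BJ)/def2-SVP in the gas phase that comes to 25.5 kcal/mol. Going from electronic energy to free energy (harmonic, 1 M) at B3LYP-D3(BJ)/def2-SVP in the gas phase moves the barrier, counted from the reactant at its lowest located minimum, by 0.9 kcal/mol, which counts as about the same. Both changes at once yield a barrier in free energy (low modes after Grimme, 1 M) above the reactant at its lowest located minimum at ωB97M-V/def2-TZVP//B3LYP-D3(BJ)/def2-SVP in the gas phase that comes to 25.4 kcal/mol.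

The level of theory is the second thing to vary, on unchanged geometries. With the saddle point and the minima on both sides kept as optimised at B3LYP-D3(BJ)/def2-SVP, the barrier in electronic energy above the reactant at its lowest located minimum in the gas phase comes to 18.8 kcal/mol at B3LYP-D3(BJ)/def2-SVP, 18.8 kcal/mol at B3LYP-D3(BJ)/6-31G(d), 24.5 kcal/mol at ωB97X-D/def2-SVP and 26.4 kcal/mol at ωB97M-V/def2-TZVP. For the other basis set, set against B3LYP-D3(BJ)/def2-SVP, B3LYP-D3(BJ)/6-31G(d)//B3LYP-D3(BJ)/def2-SVP moves the barrier, counted from the reactant at its lowest located minimum, by 0.0 kcal/mol, which counts as about the same, both in electronic energy in the gas phase. For the other functional on the same basis set, set against B3LYP-D3(BJ)/def2-SVP, ωB97X-D/def2-SVP//B3LYP-D3(BJ)/def2-SVP raises the barrier, counted from the reactant at its lowest located minimum, by 5.7 kcal/mol, both in electronic energy in the gas phase.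

Solvent comes last among the settings. Going from the gas phase to a conductor-like polarizable continuum model of toluene at B3LYP-D3(BJ)/def2-SVP, in electronic energy, moves the barrier, counted from the reactant at its lowest located minimum, by 0.2 kcal/mol, which counts as about the same. In the same way, going from the gas phase to the SMD (solvation model based on density) continuum model of toluene at B3LYP-D3(BJ)/def2-SVP, in electronic energy, moves the barrier, counted from the reactant at its lowest located minimum, by 0.4 kcal/mol, which counts as about the same. Next, going from the gas phase to a conductor-like polarizable continuum model of acetonitrile at B3LYP-D3(BJ)/def2-SVP, in electronic energy, moves the barrier, counted from the reactant at its lowest located minimum, by 0.4 kcal/mol, which counts as about the same. Then, going from the gas phase to the SMD (solvation model based on density) continuum model of acetonitrile at B3LYP-D3(BJ)/def2-SVP, in electronic energy, moves the barrier, counted from the reactant at its lowest located minimum, by 0.7 kcal/mol, which counts as about the same.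

There remains the place where the step leads. The path closes with a 15.6 kcal/mol reaction energy in electronic energy between the minima at the two ends of the path at ωB97M-V/def2-TZVP//B3LYP-D3(BJ)/def2-SVP in the gas phase. Beside it stands a 9.4 kcal/mol reaction energy in electronic energy between the minima at the two ends of the path at B3LYP-D3(BJ)/def2-SVP in the gas phase. The step also has a 7.0 kcal/mol reaction energy in electronic energy between the separate, relaxed molecules of the two sides at ωB97M-V/def2-TZVP//B3LYP-D3(BJ)/def2-SVP in the gas phase. The blind forecast of 12.0 kcal/mol for the reaction energy in electronic energy between the separate, relaxed molecules of the two sides at ωB97M-V/def2-TZVP//B3LYP-D3(BJ)/def2-SVP in the gas phase came out 5.0 kcal/mol too high.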